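What happens to the atoms in `Cl[C:7][CH2:3]C1CCC1>>Cl/[CH:7]=[CH:3]\C1CCC1`, and which bonds change?

Take the reacting atoms as the structures show them. C7 carries a chlorine atom and no hydrogen, and the neighbouring C3 carries a cyclobutyl group, H3 and one further hydrogen. The step drawn here, read from left to right, is a 1,2-shift of hydrogen in a singlet carbene. On the left stands `Cl[C:7][CH2:3]C1CCC1`, a chlorocarbene with its carbene centre at C7. On the right stands `Cl/[CH:7]=[CH:3]\C1CCC1`, a chloroalkene in which C3 and C7 are the two alkene carbons. The product side has one new bond: H3-C7 forms, between the migrating hydrogen and the carbene carbon. One bond of the reactant side is gone: H3-C3 breaks. C3-C7, drawn single on the left, rises to a double bond on the right. The drawing sets the chlorine on C7 and the cyclobutyl group on C3 cis across that double bond.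

The geometries, the harmonic frequencies and the energies all come from one level, B3LYP-D3(BJ)/def2-SVP in the gas phase; for both reaction energies the reactant side's energy is taken off the product side's: a difference between the reactant and the product, each at its lowest located minimum; in this class one molecule becomes another. This step has an electronic reaction energy of -61.8 kcal/mol; with zero-point energy it stands at -60.1 kcal/mol: a correction of +1.7 kcal/mol. Zero-point energy is what vibrations hold even at absolute zero; the number of molecules stays the same, so no free motion is traded for vibration: the correction comes from vibrations that have grown stiffer or softer. Over 14,077 computed steps of every class in which one molecule becomes another (up to 26 non-hydrogen atoms), the median correction is 0.0 kcal/mol, four in five from -0.9 kcal/mol to +1.8 kcal/mol; without a class to go by, the estimate is the electronic reaction energy itself, give or take 1.8 kcal/mol. For the 117 steps counted in this class alone the correction has a median of +1.6 kcal/mol and spans +0.8 kcal/mol to +2.0 kcal/mol in four cases of five; the step told here stands inside that range. Knowing the class sharpens the estimate: add 1.6 kcal/mol to the electronic reaction energy of a further step to reach the one with zero-point energy, margin 0.8 kcal/mol, that range's farthest reach from its median; neither margin says how accurate a reaction energy is at this level: each measures the spread of the correction. On this step the coarser rule adds nothing: -61.8 kcal/mol against -60.1 kcal/mol computed, 1.7 kcal/mol apart, inside the coarser rule's margin of 1.8 kcal/mol. With the class's median instead, -61.8 kcal/mol plus 1.6 kcal/mol makes -60.2 kcal/mol, 0.1 kcal/mol away from the computed -60.1 kcal/mol, inside the class's margin of 0.8 kcal/mol; the nearer estimate is the class's.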